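In `COC(=O)C[C@@:3]1([Br:9])[N:8]=[N:6]1>>COC(=O)C[C:3][Br:9].[N:8]#[N:6]`, which bonds change at the reacting atoms, and what barrier does the step have? The step has two bonds to break, C3-N8 and C3-N6, and its list of bonds to make is empty. As drawn, from left to right, this step is a loss of dinitrogen from a diazirine to a carbene. The reactant is a three-membered ring of C3, N8 and N6, with N8-N6 drawn as a double bond. C3, the one ring carbon, carries Br9 and a methylene group, and the methylene is joined to the carbonyl carbon of a methyl ester group. N8 and N6 carry nothing beyond their ring bonds. N8-N6 rises to a triple bond in the dinitrogen `N#N`. In the carbene `COC(=O)C[C:3][Br:9]`, C3 bears Br9 and the methylene group as its two substituents. Electronic energies in the gas phase, barriers from the reactant at its lowest located minimum; both levels on geometries from B3LYP-D3(BJ)/def2-SVP. At M06-2X/def2-TZVP this step's barrier is 37.4 kcal/mol, at ωB97M-V/def2-TZVP 35.4 kcal/mol: a move by -2.0 kcal/mol. The class's own record, 57 steps computed alike: a median move of -2.1 kcal/mol, eight of ten from -2.4 kcal/mol to -1.8 kcal/mol: this step lies inside that span. With the median of the class added, the barrier at M06-2X/def2-TZVP met the one at ωB97M-V/def2-TZVP within 0.3 kcal/mol in eight of ten or more of the counted steps; the same sum and allowance serve for a next step computed alike. For this step the sum of 37.4 kcal/mol and the median is 35.3 kcal/mol; the barrier at ωB97M-V/def2-TZVP is 35.4 kcal/mol, 0.1 kcal/mol away, within the allowance; without the median the distance is 2.0 kcal/mol. This step does not belong to the 57 steps counted.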